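`c1c[c:8](-[n:7]2nc(C(F)(F)F)[n:1][c:9]2-[c:5]2[cH:3]ccc[c:6]2F)[n:4]cc1S(=O)(C)=O`, case A, starts at a methylsulfonyl group on a pyridine ring, whose C8 is bonded to the ring nitrogen N4 and to N7 of a triazole ring. That triazole holds a trifluoromethyl group on the carbon between its other two nitrogens, and its C9, bonded to both N7 and N1, leads through C9-C5 to a benzene ring. Around C9-C5 of case A, N7 bears an aryl ring, N1 is bare, C6 bears a fluorine and C3 bears a hydrogen. The source of both geometries and energies is OrbMol v2, a neural network potential. `Fc1[c:15](cccc1)-[c:17]1[c:16]([n:12]o[n+]1[O-])-[c:13]1[c:14]([F:11])ccc[cH:10]1`, case B, starts at the oxide oxygen on the charged nitrogen of a furoxan ring. From that nitrogen the ring runs through its second oxygen to N12, then to C16 and C17, and these bonded carbons each hold a benzene ring, through C13-C16 and through C17-C15. Of the four atoms beside the axis of case B, C10 bears a hydrogen, C14 bears a fluorine, N12 is bare and C17 bears an aryl ring. `n1(-c2ccccc2)nnn[c:22]1-[c:19]1cnc(N(CC(=O)O)C)[n:18][c:23]1-[c:25]1[cH:21]ccc[c:20]1Cl`, case C, starts at a carboxylic acid, whose methylene group leads to a nitrogen that also holds a methyl group. That nitrogen sits on the carbon between the ring nitrogens of a pyrimidine. On the far side of this ring, C19 holds a tetrazole ring through C19-C22, with a phenyl ring on the tetrazole nitrogen beside C22, and the neighbouring C23 holds a benzene ring through C23-C25. Of the four atoms beside the axis of case C, N18 is bare, C19 bears an aryl ring, C21 bears a hydrogen and C20 bears a chlorine. In each the step is a turn about the bond between two aromatic rings, through the flat form. How do the barriers of these molecules rank? Each path runs from minimum to minimum, and its start and end are drawn alike. Gas-phase electronic energy is meant, measured from the first minimum. The energy profile gives a 9.1 kcal/mol barrier for case A. One starting conformer of each molecule was followed. In the flat form of case A N7 lines up with C3, and N1 with C6, and the twist about C9-C5 of case A moves from about 50° through 8° in the transition structure to about 50°. A turn about C8-N7 of case A comes with the motion, and where N7 of case A passes C3, the nearest approach is N4···H3 at 2.33 Å. The potential was fitted to ωB97M-V/def2-TZVPD. The next profile holds a climb of 3.5 kcal/mol to the saddle point for case B. Going through the plane brings C14 of case B past N12 and C10 past C17, and at the saddle point the angle between the two ring planes of case B comes to 7°; it is about 50° in the form it leaves and about 50° in the form it reaches. The group joined through C17-C15 of case B turns as well, and on the edge where C14 of case B faces N12, the closest contact at the saddle point is F11···N12 at 2.62 Å. The last profile carries a saddle point 14.4 kcal/mol above the start for case C. At the transition state C19 of case C faces C21 and N18 faces C20, and the angle between the two ring planes of case C moves from about 50° through 9° in the transition structure to about 55°. Where C19 of case C passes C21, C22···H21 closes to 2.15 Å at the saddle point. Each molecule has one located transition state here, and more may exist. End minus start of case A is 0.0 kcal/mol, too little to call one the lower, and end minus start of case B comes to 0.9 kcal/mol, and the two count as level. Ranked by rising barrier: case B, case A, case C. End minus start of case C comes to 0.7 kcal/mol, and the two count as level. These are different molecules, so a gap in barrier need not come from the axis alone.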